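`c1cncc([C:1]2=[CH:2][C@@H:6]3O[C@H:3]2[CH:7]=[CH:9]3)c1`

Start with what sits on the carbons that matter. C1 carries the pyridyl ring. C2, its partner across the double bond, carries only a hydrogen. C1 is also bonded to C3, and C2 is bonded to C6. C3 and C6 are the two bridgehead carbons: each carries one hydrogen, and each is bonded to the bridging oxygen. The other double bond of the bicycle, C7-C9, spans the remaining side, with C7 on C3 and C9 on C6. So the pyridyl group sits on one alkene carbon, and the other alkene carbon has only hydrogen on it.

As drawn, the reaction runs `c1cncc([C:1]2=[CH:2][C@@H:6]3O[C@H:3]2[CH:7]=[CH:9]3)c1>>o1[cH:3][cH:7][cH:9][cH:6]1.c1cncc([C:1]#[CH:2])c1`

The step drawn here, read from left to right, is a retro-Diels-Alder loss of an alkyne from a 7-oxanorbornadiene to a furan.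

Read the two sides against each other. On the right of the arrow stand two molecules: furan, built from C3, C7, C9, C6 and the oxygen, and the alkyne, built from C1, C2 and the pyridyl ring. The oxygen keeps both of its bonds to carbon. C3-C1 and C6-C2 break, and C2-C1 rises to a triple bond. Inside the new ring, C3-C7 and C9-C6 gain double-bond character, while C7-C9 drops to a single bond.

The forecaster reasoned that the two breaks would run through one cyclic transition state in a single stage. It expected the step to be somewhat uphill overall, since a double bond would become a triple bond and two single bonds would be lost. The forecaster concluded that the transition state should therefore sit late. It reasoned that the pyridyl ring should take up whatever charge or radical character built up at C1. It expected C3-C1 to weaken preferentially and to run ahead of C6-C2. The forecaster argued that the oxygen bridge and the new furan ring should make this step much easier than in a bridged diene lacking them, and that the pyridyl group should help further. The forecaster judged the barrier from that comparison.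

Now to the path itself, with two bonds to watch: C3-C1 and C6-C2. What follows is electronic energy at B3LYP-D3(BJ)/def2-SVP in the gas phase wherever nothing else is named, with each barrier counted from the minimum at the reactant end of the path. By bond order is meant the Wiberg bond order in the IAO basis, by charge the IAO charge.

Take the two bonds on the way up the slope.

26% into the stretch of the path in which the bonds change, the electronic energy at B3LYP-D3(BJ)/def2-SVP in the gas phase stands at 24.9 kcal/mol above the minimum at the reactant end of the path; C3-C1 is 2.06 Å long (bond order 0.62), C6-C2 is 1.65 Å long (0.85).

Where on the path is the top of the climb? The transition state lies at 54% of the stretch of the path in which the bonds change. What do the two bonds look like up there?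

54% into the stretch of the path in which the bonds change, the electronic energy at B3LYP-D3(BJ)/def2-SVP in the gas phase stands at 34.9 kcal/mol above the minimum at the reactant end of the path; C3-C1 is 2.39 Å long (bond order 0.28), C6-C2 is 1.93 Å long (0.52).

The blind forecast that the transition state would be late does not hold: judged by how far the bond changes have come, the transition state is central.

How high is that top for anyone planning around it? The calculation assigns the step a barrier in electronic energy above the minimum at the reactant end of the path at B3LYP-D3(BJ)/def2-SVP in the gas phase that comes to 34.9 kcal/mol. The second figure for the same climb is a barrier in electronic energy above the minimum at the reactant end of the path at ωB97M-V/def2-TZVP//B3LYP-D3(BJ)/def2-SVP in the gas phase that comes to 41.6 kcal/mol. On the height of the climb: the blind forecast of 33.0 kcal/mol for the barrier in electronic energy above the minimum at the reactant end of the path at B3LYP-D3(BJ)/def2-SVP in the gas phase lies 1.9 kcal/mol under the calculated value and counts as a hit.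

Next comes the question a chemist asks of any two-bond fragmentation. Do the two bonds go together, or one after the other? C3-C1 is half changed at 38% of the stretch of the path in which the bonds change, and C6-C2 is half changed at 56% of that stretch. At the transition state, C3-C1 is further along than C6-C2. As for the sequence, the blind forecast that C3-C1 would change before C6-C2 along the path holds: along the path C3-C1 changes before C6-C2. The forecast that the path would run in one stage holds: along the path the bonds change in one stage.

Past the top, the same two bonds deserve one more look, on the far side of the slope.

99% into the stretch of the path in which the bonds change, the electronic energy at B3LYP-D3(BJ)/def2-SVP in the gas phase stands at 19.3 kcal/mol above the minimum at the reactant end of the path; C3-C1 is 2.77 Å long (bond order 0.04), C6-C2 is 2.52 Å long (0.06). The point at 99% of that stretch is not the path's end: its energy stands 12.9 kcal/mol above the minimum at the product end of the path. The calculation puts the step at a reaction energy of 6.4 kcal/mol in electronic energy between the minima at the two ends of the path at B3LYP-D3(BJ)/def2-SVP in the gas phase.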